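`CC[C:8]1=[CH:6][CH:3]=[CH:7]C1.C1COC([CH:5]=[O:1])O1`

The ring in which the bonds change at the saddle point has six atoms, C7, C3, C6, C8, O1 and C5, and we write the reaction on the board to read them off: `CC[C:8]1=[CH:6][CH:3]=[CH:7]C1.C1COC([CH:5]=[O:1])O1>>CC[C@:8]12C[C@H:7]([CH:3]=[CH:6]1)[C@@H:5](C1OCCO1)[O:1]2`. On the left, C8 carries the ethyl group and is double-bonded to C6, C3 is double-bonded to C7, and a methylene links C7 and C8 to close the five-membered ring. In the other molecule, C5 is the aldehyde carbon, double-bonded to O1, and it carries a five-membered ring with two oxygen atoms.

Two bonds form, C7-C5 and C8-O1. The C5-O1 bond drops to a single bond, C7-C3 and C6-C8 each drop to a single bond, and C3-C6 rises to a double bond. The step drawn here, read from left to right, is a hetero-Diels-Alder reaction of a diene with a heterodienophile. The transition state we have on the board is the exo one.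

We take the saddle point and the minima on both sides as optimised at B3LYP-D3(BJ)/def2-SVP, in the gas phase, and every other level we discuss is a single point on those geometries. How far does the barrier of this one step differ from level to level? And what does the reaction energy come to at each of them? We fix our convention now. Here the level is B3LYP-D3(BJ)/def2-SVP in the gas phase, energies are told in electronic energy and a barrier is measured from the separated molecules, save where something else is named.

We start with the shifts. Take the basis set alone first: from B3LYP-D3(BJ)/def2-SVP to B3LYP-D3(BJ)/6-31G(d)//B3LYP-D3(BJ)/def2-SVP the barrier, counted from the separated molecules, moves by 0.8 kcal/mol: the two values count as about the same; both barriers are in electronic energy in the gas phase. Now a new functional on that basis set: from B3LYP-D3(BJ)/def2-SVP to M06-2X/6-31G(d)//B3LYP-D3(BJ)/def2-SVP the barrier, counted from the separated molecules, rises by 1.9 kcal/mol; both barriers are in electronic energy in the gas phase. We keep this functional and change the basis set again: from B3LYP-D3(BJ)/def2-SVP to M06-2X/def2-TZVP//B3LYP-D3(BJ)/def2-SVP the barrier, counted from the separated molecules, rises by 6.3 kcal/mol; both barriers are in electronic energy in the gas phase. Then comes a third functional, on the basis set of the geometry: from B3LYP-D3(BJ)/def2-SVP to PBE0-D3(BJ)/def2-SVP//B3LYP-D3(BJ)/def2-SVP the barrier, counted from the separated molecules, falls by 2.7 kcal/mol; both barriers are in electronic energy in the gas phase.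

Now we write down the barriers themselves, in that order, opening with the geometry's own level. The calculation gives a barrier of 7.0 kcal/mol in electronic energy above the separated molecules at B3LYP-D3(BJ)/def2-SVP in the gas phase. The next line on the board carries a barrier of 6.2 kcal/mol in electronic energy above the separated molecules at B3LYP-D3(BJ)/6-31G(d)//B3LYP-D3(BJ)/def2-SVP in the gas phase. Beneath it we write a barrier of 8.9 kcal/mol in electronic energy above the separated molecules at M06-2X/6-31G(d)//B3LYP-D3(BJ)/def2-SVP in the gas phase. The line after that holds a barrier of 13.3 kcal/mol in electronic energy above the separated molecules at M06-2X/def2-TZVP//B3LYP-D3(BJ)/def2-SVP in the gas phase. The list closes with a barrier of 4.3 kcal/mol in electronic energy above the separated molecules at PBE0-D3(BJ)/def2-SVP//B3LYP-D3(BJ)/def2-SVP in the gas phase.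

We turn to the two ends of the arrow, with the levels in the same order. For the geometry's own level we note a reaction energy that comes to -17.5 kcal/mol in electronic energy between the separate, relaxed molecules of the two sides at B3LYP-D3(BJ)/def2-SVP in the gas phase. The second line has a reaction energy that comes to -17.7 kcal/mol in electronic energy between the separate, relaxed molecules of the two sides at B3LYP-D3(BJ)/6-31G(d)//B3LYP-D3(BJ)/def2-SVP in the gas phase. The third line has a reaction energy that comes to -24.0 kcal/mol in electronic energy between the separate, relaxed molecules of the two sides at M06-2X/6-31G(d)//B3LYP-D3(BJ)/def2-SVP in the gas phase. The fourth line has a reaction energy that comes to -17.5 kcal/mol in electronic energy between the separate, relaxed molecules of the two sides at M06-2X/def2-TZVP//B3LYP-D3(BJ)/def2-SVP in the gas phase. At the foot of the board stands a reaction energy that comes to -25.7 kcal/mol in electronic energy between the separate, relaxed molecules of the two sides at PBE0-D3(BJ)/def2-SVP//B3LYP-D3(BJ)/def2-SVP in the gas phase.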